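In `[CH:8]#[N+:3][NH-:7].C1CC([CH:9]=[CH2:4])C1>>C1CC([C@@H:9]2[CH:8]=[N:3][NH:7][CH2:4]2)C1` the bonds to be made are C8-C9 and N7-C4, and the multiple bonds to be reduced in order, with their atoms staying joined, are C8-N3 and C9-C4. As drawn, from left to right, this step is a 1,3-dipolar cycloaddition of a nitrile imine to an alkene. One molecule, `[CH:8]#[N+:3][NH-:7]`, is a chain of three heavy atoms: C8, N3 and N7. C8 carries one hydrogen and is joined to N3 by a triple bond. N3 bears the formal positive charge and carries no hydrogen. N7 bears the formal negative charge and one hydrogen. Hydrogen is the sole substituent on this chain, at both of its ends. The other molecule, `C1CC([CH:9]=[CH2:4])C1`, has a terminal double bond between C9 and C4. C4 is a methylene end with two hydrogens. C9 carries one hydrogen and a cyclobutane ring, a saturated ring of four carbons that stands outside the bond changes as drawn. The carbon end of the chain, C8, is joined to the ring-bearing carbon C9, and the nitrogen end, N7, is joined to the methylene end C4. C8-N3 drops to a double bond, and C9-C4 drops to a single bond. N3-N7 is drawn single on both sides of the reaction. What is new in the product, `C1CC([C@@H:9]2[CH:8]=[N:3][NH:7][CH2:4]2)C1`, is a five-membered ring holding one carbon-nitrogen double bond, with both formal charges gone. N7 keeps its hydrogen within the ring, and C9 is now a stereocentre, drawn in one configuration and bearing the cyclobutane ring.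

On geometries from B3LYP-D3(BJ)/def2-SVP throughout: electronic energies in the gas phase, with barriers from the separated molecules. This step's barrier is 5.1 kcal/mol at B3LYP-D3(BJ)/def2-SVP and 7.2 kcal/mol at B3LYP-D3(BJ)/def2-TZVP: it moves by +2.1 kcal/mol. Of its class 173 steps are computed alike: for them that move has a median of +2.6 kcal/mol, and eight of ten lie between +2.1 kcal/mol and +3.9 kcal/mol: this step lies at the lower edge of that span. The barrier at B3LYP-D3(BJ)/def2-SVP with the class's median added came within 1.3 kcal/mol of the barrier at B3LYP-D3(BJ)/def2-TZVP in eight of ten or more of these steps: allow for as much on a next step of the class. For this step too the sum came within the allowance: 7.7 kcal/mol, 0.5 kcal/mol from its barrier at B3LYP-D3(BJ)/def2-TZVP; without the median added the miss is 2.1 kcal/mol; this step is itself among the 173 steps counted.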